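Two bonds have to form in `CC(=O)O/[CH:7]=[CH:8]/[CH:6]=[CH2:5].C1CC1[CH:9]=[S:4]>>CC(=O)O[C@H:7]1[CH:8]=[CH:6][CH2:5][S:4][C@@H:9]1C1CC1`: C7-C9 and C5-S4. Nothing breaks outright: C9-S4 drops to a single bond, C7-C8 drops to a single bond, C6-C5 drops to a single bond, and C8-C6 rises to a double bond. As drawn, from left to right, this step is a hetero-Diels-Alder reaction of a diene with a thiocarbonyl compound. Partner A is `[CH2:5]=[CH:6]/[CH:8]=[CH:7]/OC(C)=O`, which bears C5, C6, C7 and C8, and partner B is `[S:4]=[CH:9]C1CC1`, which bears S4 and C9.

The ester oxygen sits on C7 and the cyclopropyl group sits on C9, so the new C7-C9 bond joins the two carbons that carry substituents. C5 is a bare methylene end, and S4 has no substituent of its own. The product ring has six atoms, S4 among them, with its one double bond at C8-C6.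

Open questions for me: how far have the two new bonds come at the saddle point, which way does charge move, how high is the climb, and where does the step end?

Geometry now. The transition state here is exo, with the reacting atoms in a ring of six atoms, and the optimised structure has lengths of 2.30 Å for C7-C9 and 2.41 Å for C5-S4 at the transition state. For the next part, bond orders are Wiberg bond orders in the IAO basis and charges are IAO charges, at B3LYP-D3(BJ)/def2-SVP. The bond order of C7-C9 at the transition state, 0.33, is smaller than that of C5-S4, 0.40. In terms of progress, C7-C9 stands at 34% of its change in bond order at the transition state, and C5-S4 stands at 40% of its change in bond order. At the same saddle point the calculation has C9-S4 with a bond order of 1.47 and C8-C6 with a bond order of 1.37. On average the two forming bonds stand at 37% of their change in bond order, and the saddle point is early. The path has a single stage.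

Which way does charge go between partner A and partner B? Start from the orbitals: the gap from the HOMO of partner A to the LUMO of partner B at B3LYP-D3(BJ)/def2-SVP, 4.2 eV, is smaller than the gap from the HOMO of partner B to the LUMO of partner A at B3LYP-D3(BJ)/def2-SVP, 4.8 eV. In the computed saddle point, partner A has given up 0.11 e of charge at the transition state, and partner B has taken up 0.11 e of charge at the transition state.

How high is the climb? Here the level is ωB97M-V/def2-TZVP//B3LYP-D3(BJ)/def2-SVP in the gas phase, energies are told in electronic energy and a barrier is measured from the separated molecules, save where something else is named. The calculation gives a barrier that comes to 11.8 kcal/mol in electronic energy above the separated molecules at ωB97M-V/def2-TZVP//B3LYP-D3(BJ)/def2-SVP in the gas phase. And where does the step end? It closes with a reaction energy of -41.2 kcal/mol in electronic energy between the separate, relaxed molecules of the two sides at ωB97M-V/def2-TZVP//B3LYP-D3(BJ)/def2-SVP in the gas phase.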